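`Cl/[CH:9]=[CH:7]/[CH:4]=[CH2:5].O=C/[CH:2]=[CH:3]/c1ccco1`

Let us draw the ring in which the bonds change: C5, C4, C7, C9, C2 and C3, six reacting atoms closed into a ring at the saddle point. Four of them come from the chlorodiene `Cl/[CH:9]=[CH:7]/[CH:4]=[CH2:5]`, which is s-cis there, with chlorine on C9 and a methylene end at C5. The other two come from the enal `O=C/[CH:2]=[CH:3]/c1ccco1`, where C2 carries the aldehyde group and C3 the furyl ring. The approach is endo.

Now we read the changes off the drawing. Two bonds form: C5-C3 forms, and C9-C2 forms. C5-C4 drops to a single bond, C7-C9 drops to a single bond, and C3-C2 drops to a single bond. In the middle of the diene, C4-C7 rises to a double bond. What we end with is the cyclohexene `O=C[C@@H:2]1[C@H:9](Cl)[CH:7]=[CH:4][CH2:5][C@H:3]1c1ccco1`, with chlorine, aldehyde and furyl on three neighbouring ring carbons.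

The saddle point and the minima on both sides were optimised at B3LYP-D3(BJ)/def2-SVP; every other level we bring in is a single point on those same structures. That leaves us with questions for the board. How high is the barrier at the geometry's own level? What do the other two levels make of this same saddle point? And which way, and by how much, does each of them stand against the geometry's own level?

Here we need energies, and our convention is this: what follows is electronic energy at B3LYP-D3(BJ)/def2-SVP in the gas phase wherever nothing else is named, with each barrier counted from the separated molecules.

We take the barriers one level after another, and with the saddle point and the minima on both sides kept as optimised at B3LYP-D3(BJ)/def2-SVP, the barrier in electronic energy above the separated molecules in the gas phase comes to 12.3 kcal/mol at B3LYP-D3(BJ)/def2-SVP, 10.1 kcal/mol at PBE0-D3(BJ)/def2-SVP and 18.0 kcal/mol at ωB97M-V/def2-TZVP.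

The reaction energies get a corner of their own. At the geometry's own level we write down a -36.3 kcal/mol reaction energy in electronic energy between the separate, relaxed molecules of the two sides at B3LYP-D3(BJ)/def2-SVP in the gas phase. Beside it we put a -46.0 kcal/mol reaction energy in electronic energy between the separate, relaxed molecules of the two sides at PBE0-D3(BJ)/def2-SVP//B3LYP-D3(BJ)/def2-SVP in the gas phase. The third entry is a -40.4 kcal/mol reaction energy in electronic energy between the separate, relaxed molecules of the two sides at ωB97M-V/def2-TZVP//B3LYP-D3(BJ)/def2-SVP in the gas phase.

Then the shifts in the barrier, in the same order of levels. In electronic energy in the gas phase, the change from B3LYP-D3(BJ)/def2-SVP to PBE0-D3(BJ)/def2-SVP//B3LYP-D3(BJ)/def2-SVP lowers the barrier, counted from the separated molecules, by 2.2 kcal/mol. In electronic energy in the gas phase, the change from B3LYP-D3(BJ)/def2-SVP to ωB97M-V/def2-TZVP//B3LYP-D3(BJ)/def2-SVP raises the barrier, counted from the separated molecules, by 5.7 kcal/mol.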